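`CC(C)/[CH:8]=[CH:7]/[O:1][CH2:9]/[CH:4]=[CH:3]\C`

We begin at the board with two bonds: C8-C3 forms and O1-C9 breaks. In the same step C7-O1 rises to a double bond and C9-C4 rises to a double bond, while C8-C7 drops to a single bond and C4-C3 drops to a single bond. We draw the isopropyl member as `CC(C)/[CH:8]=[CH:7]/[O:1][CH2:9]/[CH:4]=[CH:3]\C>>CC(C)[C@H:8]([C@H:3](C)[CH:4]=[CH2:9])[CH:7]=[O:1]` and the methoxy member as `CO/[CH:8]=[CH:7]/[O:1][CH2:9]/[CH:4]=[CH:3]\C>>CO[C@H:8]([C@H:3](C)[CH:4]=[CH2:9])[CH:7]=[O:1]`. Walking round from O1, we pass C7 and C8, cross the gap to C3, then go on through C4 and C9 back to O1. The reacting atoms form a ring of six atoms, a chair, at each transition state.

One thing separates the two drawings: the group on C8, isopropyl in one and methoxy in the other. Every other atom is shared. C8 is itself an atom that gains a bond, and the change sits directly on the reacting atoms. What does it do to the barrier? How long is C8-C3 at each saddle point? Does the change reach O1-C9, on the far side of the ring? Where does the step end?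

We need energies now, and the level is ωB97M-V/def2-TZVP//B3LYP-D3(BJ)/def2-SVP in the gas phase and the energies are given in electronic energy, unless something else is named; a barrier is counted from the reactant at its lowest located minimum. On the barrier itself, from the methoxy member to the isopropyl member the barrier in electronic energy above the reactant at its lowest located minimum at ωB97M-V/def2-TZVP//B3LYP-D3(BJ)/def2-SVP in the gas phase goes up by 3.6 kcal/mol, from 29.1 kcal/mol to 32.7 kcal/mol.

Now we look at the saddle points, one bond at a time. For what comes next, the bond orders are of Wiberg's kind, in the IAO basis and the charges are IAO charges, at B3LYP-D3(BJ)/def2-SVP. The group sits on C8, and the bond to ask about is C8-C3. The calculation finds that C8-C3 at the transition state of the methoxy member, 2.45 Å, is longer than that bond at the transition state of the isopropyl member, 2.41 Å. We turn to O1-C9 and its two atoms, where the two members are about the same in the O1-C9 distance, the charge on O1 and the charge on C9, all at the transition state. Which of the two bonds has come further in each member? At the transition state of the methoxy member, C8-C3 is less advanced than O1-C9, and at the transition state of the isopropyl member, O1-C9 is further along than C8-C3. And where on the path do the saddle points stand? The transition state is central in both members.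

C8 carries the changed group, and its charge comes next: in the calculation, the charge on C8 at the transition state of the isopropyl member, -0.17 e, is more negative than that at the transition state of the methoxy member, 0.02 e. We look across the forming bond to the other carbon, which shows a charge of -0.06 e on C3 at the transition state of the isopropyl member, beside a charge of -0.08 e on C3 at the transition state of the methoxy member.

Where does the step end? Comparing the two sides of each reaction, the reaction energy in electronic energy between the separate, relaxed molecules of the two sides at ωB97M-V/def2-TZVP//B3LYP-D3(BJ)/def2-SVP in the gas phase for the isopropyl member, -15.9 kcal/mol, is higher than that for the methoxy member, -19.5 kcal/mol. We close on the method that supplied the geometries, where the barrier in electronic energy above the reactant at its lowest located minimum at B3LYP-D3(BJ)/def2-SVP in the gas phase for the methoxy member, 22.4 kcal/mol, is lower than that for the isopropyl member, 27.1 kcal/mol.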